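Notes to self, one swapped group. The dipole is `O=C1CC[N+:3](=[CH2:5])[N-:1]1`: a ring with a carbonyl next to the anionic N1, with N1 bonded to N3, the nitrogen with the formal plus charge, and N3 carrying the methylene C5 through a double bond. Its partner comes in two versions. The formyl member uses `O=C[CH:7]=[CH2:6]` and the methyl member uses `C[CH:7]=[CH2:6]`. In both, C6 is the terminal alkene carbon with two hydrogens, and C7 carries the varied group and one hydrogen. Nothing else differs.

The formyl case as drawn: `O=C1CC[N+:3](=[CH2:5])[N-:1]1.O=C[CH:7]=[CH2:6]>>O=C[C@@H:7]1[N:1]2C(=O)CC[N:3]2[CH2:5][CH2:6]1`. The methylene end C5 joins C6 and N1 joins C7, giving `O=C[C@H:7]1[CH2:6][CH2:5][N:3]2CCC(=O)[N:1]12`; the methyl case gives `C[C@H:7]1[CH2:6][CH2:5][N:3]2CCC(=O)[N:1]12`. So two bonds form, C5-C6 and N1-C7. C5-N3 drops to a single bond, and C6-C7 drops to a single bond. Note where the group sits: directly on C7, an atom that gains a bond, and next to C6, the other alkene atom that gains one.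

The forecaster reasoned that the dipole would act as the nucleophile. It expected the formyl group to lower the empty orbital of the alkene and to enlarge the coefficient on C6. It expected the methyl group to raise that orbital slightly and to push the coefficient toward C7. The forecaster judged that these electronic effects would decide the difference between the members. It concluded that the formyl member would have the lower barrier by a clear margin.

Unless something else is named, an energy here is an electronic energy at ωB97M-V/def2-TZVP on geometries from B3LYP-D3(BJ)/def2-SVP in the gas phase and a barrier is counted from the separated molecules. The order of the pair comes up here: the blind forecast that the formyl member would have the lower barrier holds: the barrier in electronic energy above the separated molecules at ωB97M-V/def2-TZVP//B3LYP-D3(BJ)/def2-SVP in the gas phase for the formyl member, 5.3 kcal/mol, is lower than that for the methyl member, 8.3 kcal/mol. The blind forecast of 5.5 kcal/mol for the gap by which the formyl member would lie below the other, both barriers taken in electronic energy above the separated molecules at ωB97M-V/def2-TZVP//B3LYP-D3(BJ)/def2-SVP in the gas phase, came out 2.5 kcal/mol too large. Set side by side, the barrier in electronic energy above the separated molecules at ωB97M-V/def2-TZVP//B3LYP-D3(BJ)/def2-SVP in the gas phase of the formyl member lies 3.0 kcal/mol below that of the methyl member.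

Now the two saddle points. The transition state of the formyl member is exo and s-cis, and that of the methyl member is exo. Start with N1-C7, the bond that forms at the atom carrying the group. N1-C7 at the transition state of the methyl member, 2.32 Å, is shorter than that bond at the transition state of the formyl member, 2.41 Å. The other new bond, C5-C6, reaches C6, the neighbour of the group's carbon. C5-C6 at the transition state of the formyl member, 2.08 Å, is shorter than that bond at the transition state of the methyl member, 2.17 Å.

For progress along each bond, bond orders are Wiberg bond orders in the IAO basis, at B3LYP-D3(BJ)/def2-SVP. At the transition state of the formyl member, C5-C6 is further along than N1-C7. On the balance of the two bonds, the two members are about the same in the share of its change in bond order that C5-C6 has made and the share of its change in bond order that N1-C7 has made, all at the transition state. For the position on the path, the transition state is early in both members.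

Next, where the step ends. The reaction energy in electronic energy between the separate, relaxed molecules of the two sides at ωB97M-V/def2-TZVP//B3LYP-D3(BJ)/def2-SVP in the gas phase for the methyl member, -46.7 kcal/mol, is lower than that for the formyl member, -42.5 kcal/mol. Then comes a second pair of barriers, where the barrier in electronic energy above the separated molecules at B3LYP-D3(BJ)/def2-SVP in the gas phase for the methyl member, 3.5 kcal/mol, is higher than that for the formyl member, -0.5 kcal/mol.

And the C5-C6 distance at the transition state, set beside the barrier?

In this pair the lower barrier in electronic energy above the separated molecules at ωB97M-V/def2-TZVP//B3LYP-D3(BJ)/def2-SVP in the gas phase goes with the shorter C5-C6 distance at the transition state.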